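`CS(=O)(=O)[C-:3]([N+:5](C)=[CH2:2])[C:4](C1CCC1)=[O:7]`

How high is the climb that O7 faces on its way to C2?

The step is drawn as `CS(=O)(=O)[C-:3]([N+:5](C)=[CH2:2])[C:4](C1CCC1)=[O:7]>>CS(=O)(=O)[C:3]1=[C:4](C2CCC2)[O:7][CH2:2][N:5]1C`.

The step drawn here, read from left to right, is a ring closure of an acyl azomethine ylide to a 4-oxazoline.

What sits around the reacting atoms? C3 bears the formal negative charge and has three neighbours: the methylsulfonyl group, N5 and C4. N5 bears the formal positive charge, a methyl group and a double bond to the methylene carbon C2. C4 bears the cyclobutyl ring and a double bond to O7. The product holds a five-membered ring. Its members are C3, C4, O7, C2 and N5, and the formal charges of the left side are gone.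

Which bonds have to change? One bond forms, C2-O7, and no bond breaks. Around the new bond the drawing shifts: C3-C4 rises to a double bond, N5-C2 drops to a single bond, and C4-O7 drops to a single bond.

The bond orders are of Wiberg's kind, in the IAO basis and the charges are IAO charges, at B3LYP-D3(BJ)/def2-SVP. How close have the two ends of the new bond come at the saddle point? The optimised structure has C2-O7 at 2.05 Å at the transition state, against C2-O7 at 1.45 Å at the product end of the path.

How much of the new bond exists at that point? The saddle point carries a bond order of 0.35 for C2-O7 at the transition state. C2-O7 has covered 32% of the way to its product bond order.

And the bonds around it, which the drawing changes in the same step? Here the calculation has a bond order of 1.35 for C3-C4, a bond order of 1.47 for N5-C2 and a bond order of 1.46 for C4-O7.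

Where on the path does this structure lie, and does anything come between the two ends? The transition state is early, and the path has a single stage.

What happens to the charges on the two atoms that meet? The oxygen end has -0.49 e on O7 at the reactant end of the path and -0.44 e on O7 at the transition state. The carbon end has -0.10 e on C2 at the reactant end of the path and -0.02 e on C2 at the transition state.

Now the opening question can be settled. Unless something else is named, an energy here is an electronic energy at ωB97X-D/def2-TZVP on geometries from B3LYP-D3(BJ)/def2-SVP in the gas phase and a barrier is counted from the reactant at its lowest located minimum. For this step the calculation gives a 1.8 kcal/mol barrier in electronic energy above the reactant at its lowest located minimum at ωB97X-D/def2-TZVP//B3LYP-D3(BJ)/def2-SVP in the gas phase.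

What happens to that climb with a continuum around the molecule? The barrier, counted from the reactant at its lowest located minimum, rises by 1.4 kcal/mol on the way from the gas phase into the SMD (solvation model based on density) continuum model of acetonitrile, at B3LYP-D3(BJ)/def2-SVP, in electronic energy.

Where does the step end? The path closes with a reaction energy of -16.7 kcal/mol in electronic energy between the reactant and the product, each at its lowest located minimum at ωB97X-D/def2-TZVP//B3LYP-D3(BJ)/def2-SVP in the gas phase.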